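`Cl[c:7]1o[cH:2][cH:9][cH:5]1.COC(=O)[C:4](Cl)=[CH2:8]`

Question: what changes in the addition of `Cl[c:7]1[cH:5][cH:9][cH:2]o1` to a halogen-bearing alkene ester when the halogen on C4 is chlorine in one member, `COC(=O)[C:4](Cl)=[CH2:8]`, and fluorine in the other, `COC(=O)[C:4](F)=[CH2:8]`?

Six reacting atoms make up the ring in which the bonds change: C7, C5, C9 and C2 of the furan, as labelled in `Cl[c:7]1o[cH:2][cH:9][cH:5]1`, and C8 and C4 of the alkene. Two bonds form, C7-C4 and C2-C8. C7-C5, C9-C2 and C4-C8 each drop to a single bond, and C5-C9 gains double-bond character. The one group that differs is the halogen on C4, and C4 is an atom that gains a bond. The ester group on C4, the methylene carbon C8 and the chlorine on C7 are common to both members.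

Three questions are open. How high is the barrier in each member? How far has each new bond come at each transition state? Where does each step end?

Barriers are counted from the separated molecules; unless something else is named they are given in electronic energy, in the gas phase, at ωB97M-V/def2-TZVP//B3LYP-D3(BJ)/def2-SVP. In the calculation, going from the fluoro member to the chloro member lowers the barrier in electronic energy above the separated molecules at ωB97M-V/def2-TZVP//B3LYP-D3(BJ)/def2-SVP in the gas phase by 1.7 kcal/mol, from 19.6 kcal/mol to 17.9 kcal/mol.

Now the transition states, bond by bond. The bond orders are of Wiberg's kind, in the IAO basis, at B3LYP-D3(BJ)/def2-SVP. The bond to ask about at the outset is C7-C4, which closes on the carbon that carries the halogen. Here the share of its change in bond order that C7-C4 has made at the transition state of the chloro member, 22%, is smaller than that at the transition state of the fluoro member, 30%. The other new bond is C2-C8, which closes on the methylene carbon next to C4. For this bond and for the two forming bonds on average, the two members are about the same in the mean share of their change in bond order that the two forming bonds have made and the share of its change in bond order that C2-C8 has made, all at the transition state. Within each member, the two new bonds can be set against each other: at the transition state of the chloro member, C7-C4 is less advanced than C2-C8, and at the transition state of the fluoro member, C7-C4 is less advanced than C2-C8.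

How evenly do the two new bonds change? The synchronicity at the transition state of the chloro member, 0.53, is smaller than that at the transition state of the fluoro member, 0.70. And where does the saddle point stand on the path? In the calculation, the transition state is central in both members.

The chloro member ends in `COC(=O)[C@@:4]1(Cl)[CH2:8][C@H:2]2[CH:9]=[CH:5][C@:7]1(Cl)O2` and the fluoro member in `COC(=O)[C@:4]1(F)[CH2:8][C@@H:2]2[CH:9]=[CH:5][C@@:7]1(Cl)O2`, where C5-C9 is the ring double bond. Now the energy of each step: the reaction energy in electronic energy between the separate, relaxed molecules of the two sides at ωB97M-V/def2-TZVP//B3LYP-D3(BJ)/def2-SVP in the gas phase for the fluoro member, -15.5 kcal/mol, and that for the chloro member, -15.1 kcal/mol, are about the same.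

A second pair of barriers closes the comparison, for the reader to set beside the first: the barrier in electronic energy above the separated molecules at B3LYP-D3(BJ)/def2-SVP in the gas phase for the chloro member, 12.4 kcal/mol, is lower than that for the fluoro member, 15.4 kcal/mol.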